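The reaction `C[C:1](=[O:2])/[CH:7]=[C:6](/F)[CH3:4]>>C/[C:1]([OH:2])=[CH:7]/[C:6](F)=[CH2:4]` asks for one new bond, H4-O2, and the loss of one existing bond, H4-C4. As drawn, from left to right, this step is a [1,5] sigmatropic shift of hydrogen from a methyl group, cis to the carbonyl group, to the oxygen of an enone or enal, giving a dienol. The reactant is an enone. Its carbonyl carbon C1 carries O2 by a double bond and is also joined to a methyl group and to C7. C7 bears one hydrogen and is joined by a double bond to C6. C6 bears a fluorine atom and the methyl carbon C4, which holds H4 and two further hydrogens. The product is a dienol. O2 now bears the former H4 as a hydroxyl group, and C1-O2 drops to a single bond. C7-C1 rises to a double bond, C6-C7 drops to a single bond, and C4-C6 rises to a double bond, with C4 now a methylene end. On geometries from B3LYP-D3(BJ)/def2-SVP throughout: electronic energies in the gas phase, with barriers from the reactant at its lowest located minimum. At B3LYP-D3(BJ)/def2-SVP this step's barrier is 27.4 kcal/mol, at B3LYP-D3(BJ)/def2-TZVP 28.3 kcal/mol: a move by +0.9 kcal/mol. In its class 225 steps are computed alike, median move +1.1 kcal/mol; between +0.7 kcal/mol and +1.7 kcal/mol fall eight of ten moves: this step lies inside that span. Take the barrier at B3LYP-D3(BJ)/def2-SVP of a next step computed alike and add the median of its class; the barrier at B3LYP-D3(BJ)/def2-TZVP should lie within 0.6 kcal/mol of that: for eight of ten or more of the counted steps the allowance was enough. The bare distance between this step's two barriers is 0.9 kcal/mol; with the median added the sum reads 28.5 kcal/mol and misses by 0.2 kcal/mol: within the allowance. This step is one of the 225 steps counted.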